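Which bonds have to be made and broken in `CN(C)[C:2]([O:1][CH2:9][C:6](F)=[CH2:4])=[S:3]>>CN(C)[C:2](=[O:1])[S:3][CH2:4][C:6](F)=[CH2:9]`? S3-C4 forms and O1-C9 breaks.

The step drawn here, read from left to right, is a [3,3] rearrangement of an O-allylic thiono compound to the S-allylic thiolo compound, drawn as one step.

What is the molecule on the left? Its carbon C2 carries a dimethylamino group, a double bond to S3 and a single bond to O1. O1 holds the methylene carbon C9, which is joined to C6. C6 bears a fluorine atom and a double bond to the terminal methylene carbon C4.

What is the molecule on the right? C2 carries the dimethylamino group, a double bond to O1 and a single bond to S3. S3 holds the methylene carbon C4, which is joined to C6. C6 bears the fluorine atom and a double bond to the terminal methylene carbon C9.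

What happens to the bonds next to the two named at the start? C2-O1 rises to a double bond, and S3-C2 drops to a single bond. C9-C6 rises to a double bond, and C6-C4 drops to a single bond.

What sits at the reacting carbons? C4 and C9 carry only hydrogen beyond their carbon and heteroatom partners. The fluorine atom stands on C6, the central carbon of the allylic unit.

The comparison is of electronic energies in the gas phase; both levels are run on one set of geometries, from B3LYP-D3(BJ)/def2-SVP; reaction energies are differences between the reactant and the product, each at its lowest located minimum. For this step the calculation gives a reaction energy of -12.7 kcal/mol at M06-2X/def2-TZVP and of -13.9 kcal/mol at ωB97M-V/def2-TZVP: a shift of -1.2 kcal/mol. Within the class, over 344 counted steps, the median shift is -1.4 kcal/mol, with eight of ten between -1.8 kcal/mol and -1.1 kcal/mol; this step, one of those counted, lies inside that span. On a further step of the class, the reaction energy at ωB97M-V/def2-TZVP is estimated as the one at M06-2X/def2-TZVP less 1.4 kcal/mol, give or take 0.4 kcal/mol (how far the span above reaches from its median); that margin is on the change of level alone. Applied to this step, the rule turns -12.7 kcal/mol into -14.1 kcal/mol (less 1.4 kcal/mol), where ωB97M-V/def2-TZVP gives -13.9 kcal/mol, 0.2 kcal/mol away, inside the margin.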